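Two bonds have to be made in `[CH:6]#[N+:1][O-:8].CC(C)(C)/[CH:3]=[CH:2]/[N+](=O)[O-]>>CC(C)(C)[C@@H:3]1[CH:6]=[N:1][O:8][C@H:2]1[N+](=O)[O-]`: C6-C3 and O8-C2. No bond is broken outright. C3-C2 drops to a single bond, and C6-N1 is a triple bond on the left of the arrow and a double bond on the right. N1-O8 is drawn as a single bond on both sides. One partner, `[CH:6]#[N+:1][O-:8]`, is a chain of three heavy atoms, C6, N1 and O8, drawn with one hydrogen on C6, a positive N1 and a negative O8. The other partner, `CC(C)(C)/[CH:3]=[CH:2]/[N+](=O)[O-]`, contributes two atoms, C3 and C2, joined by a double bond. C3 carries the tert-butyl group and C2 the nitro group, and the two groups are trans across that double bond as drawn. Three atoms from one partner and two from the other make up a five-membered ring, so the product `CC(C)(C)[C@@H:3]1[CH:6]=[N:1][O:8][C@H:2]1[N+](=O)[O-]` is a ring running C3, C6, N1, O8, C2 and back to C3. C6 is now bonded to C3, the carbon with the tert-butyl group, and O8 is bonded to C2, the carbon with the nitro group. The ring contains C6-N1 as its one double bond, and both C3 and C2 are stereocentres in the product as drawn. At the saddle point of this step the reacting atoms form a ring of five atoms. How high is the barrier to reach it?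

Energies are electronic, at B3LYP-D3(BJ)/def2-SVP; the barrier is counted from the complex of the two partners; each number in a solvent rests on single points at the gas-phase geometries and is set against the gas phase; 0.5 kcal/mol or less counts as about the same. The calculation gives this step a barrier of 18.8 kcal/mol in the gas phase. With the conductor-like model, acetonitrile lowers the barrier by 2.5 kcal/mol; toluene lowers it by 1.2 kcal/mol. The bonds of the nitro group on C2 and of the tert-butyl group on C3 stay as drawn on both sides of the arrow. With SMD, acetonitrile lowers the barrier by 3.3 kcal/mol; toluene lowers it by 1.6 kcal/mol. C6 keeps its one hydrogen in the product. The two continuum models part most for acetonitrile: SMD gives a barrier 0.8 kcal/mol lower than the conductor-like model. By charge is meant the IAO charge. The labelled atoms are C6, N1 and O8 of the three-atom chain and C3 and C2 of the carbon-carbon double bond; at them C6-C3 and O8-C2 form, C3-C2 drops to a single bond, and C6-N1 goes from a triple to a double bond. The labelled atoms bear 0.21 e less charge, whatever its sign, at the transition state than at the reactant end of the path. Of every 100 steps computed alike whose labelled atoms bear over 0.10 e less charge, signs aside, at the transition state, acetonitrile in the conductor-like model lowers the barrier in 31, leaves it about the same in 36 and raises it in 33: this step is one of the 31 with the lower barrier; in SMD acetonitrile lowers this step's barrier.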